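`C[n:2]1[n:7][n:4][c:8](-c2ccc([N+](=O)[O-])cc2)[n:3]1>>C[N-:2][N+:3]#[C:8]c1ccc([N+](=O)[O-])cc1.[N:7]#[N:4]`

`C[n:2]1[n:7][n:4][c:8](-c2ccc(Cl)cc2)[n:3]1>>C[N-:2][N+:3]#[C:8]c1ccc(Cl)cc1.[N:7]#[N:4]`

Taken from left to right as drawn, each of the two reactions is a loss of dinitrogen from a 2-substituted tetrazole to a nitrile imine.

The 4-nitrophenyl member and the 4-chlorophenyl member share one frame: a five-membered ring of four nitrogens and one carbon, with a methyl group on N2 and a substituted phenyl group on C8. In each member this tetrazole stands alone on the left-hand side. On the right-hand side stand two molecules: an open-chain nitrile imine and dinitrogen. The bond changes are the same for both members, so they are told once. C8-N4 breaks and N2-N7 breaks, and the ring is gone from the right-hand side. N7 and N4 make up the dinitrogen, where N7-N4 is drawn as a triple bond. C8-N3 is also drawn as a triple bond on the right-hand side. The nitrile imine carries a formal negative charge on N2, which keeps its methyl group, and a formal positive charge on N3. The one group that differs is the aryl group on C8: 4-nitrophenyl in one member, 4-chlorophenyl in the other. On both sides of each reaction it is bonded to C8, an atom whose bonds change. The nitro group and the chlorine themselves stand further off, on the phenyl carbon opposite the one bonded to C8.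

One definition serves both members: right-hand side less left-hand side, taken between the separate, relaxed molecules of the two sides; reactants and products keep the structures optimised at B3LYP-D3(BJ)/def2-SVP, at whichever level their energy is computed; gas phase and electronic energy are common to the four reaction energies; a difference of 1.0 kcal/mol or less is too close to call; above that, the lower reaction energy is the more negative or less positive one.

At M06-2X/def2-TZVP, 25.3 kcal/mol is computed as the reaction energy of the 4-nitrophenyl member, 25.6 kcal/mol as that of the 4-chlorophenyl member; neither is named as the lower, since 0.3 kcal/mol is too close to call.

For the reaction energy at ωB97M-V/def2-TZVP the calculation returns 30.5 kcal/mol for the 4-nitrophenyl member and 28.8 kcal/mol for the 4-chlorophenyl member, so that the 4-chlorophenyl member lies 1.7 kcal/mol lower.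

The difference, the 4-chlorophenyl member's reaction energy less the 4-nitrophenyl member's, is what a formal exchange would cost or give: the 4-chlorophenyl member's reaction forwards together with the 4-nitrophenyl member's backwards.

On going from M06-2X/def2-TZVP to ωB97M-V/def2-TZVP the reaction energy of the 4-nitrophenyl member shifts by +5.2 kcal/mol, the one of the 4-chlorophenyl member by +3.2 kcal/mol; that takes the difference from +0.3 kcal/mol to -1.7 kcal/mol: a change of 2.0 kcal/mol.

For 46 counted pairs from 46 reactions of the class, one reaction energy shifts by 3.4 kcal/mol and a pair's difference by 0.2 kcal/mol (median sizes); in eight pairs out of ten the difference changes by 0.8 kcal/mol at most; for the 28 pairs that can be ranked at M06-2X/def2-TZVP, the ranking at ωB97M-V/def2-TZVP is the same in 24, reversed in none and too close to call in 4; this pair is one of the pairs counted for the class.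

For one more pair from the class, the difference at ωB97M-V/def2-TZVP can be put equal to the one at M06-2X/def2-TZVP, a rule that is off by 0.8 kcal/mol or less eight times out of ten; the lower member stays the lower in 24 of 28 pairs that can be ranked; single reaction energies are shifted at least twice as much, 3.4 kcal/mol against 0.2 kcal/mol in the median; agreement between the two settings is counted; the accuracy of either level is a separate matter.

This pair's own difference changes by 2.0 kcal/mol between the two settings, outside the rule's 0.8 kcal/mol; at M06-2X/def2-TZVP no lower member can be named, while at ωB97M-V/def2-TZVP the 4-chlorophenyl member lies lower.

How often such an estimate holds was counted on some computed cases of the class; for further cases it may hold less often.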